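Every bond on our board stays intact across the step, and start and end are drawn alike. The step, each time, is a biaryl-type turn through the plane. Each time we have a single bond joining two aromatic rings, and we follow how one ring swings against the other about that bond. The energies and coordinates were obtained with a neural network potential named OrbMol v2. We look at each drawing in turn and start with what the axis carries.

First comes `c12c(OCC1)c(-c1[nH]c(C)c(C)n1)[c:4]([O:7]C)[c:6]([cH:5]2)-[c:8]1[c:2](ccc[c:1]1C)[CH3:3]`, case A, where a benzene ring fused to a five-membered ring containing oxygen also carries an imidazole with two methyl groups. Through C6-C8 it holds a second benzene ring, giving two six-membered rings on the axis. Of the four atoms beside the axis of case A, C5 bears a hydrogen, C4 bears a methoxy group, C2 bears a methyl group and C1 bears a methyl group. Going through the plane brings C4 of case A past C2 and C5 past C1.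

Next we put up `[c:10]1(-[c:12]2[cH:14]c([C@@H]3[C@H](C3)C(=O)O)cc[c:9]2[O:16]C)[cH:15]c2N(C(C)C)C(=O)CC(c2c[c:13]1C)(C)C`, case B. One benzene ring carries a cyclopropane with a carboxylic acid on it, and C12-C10 ties this ring to a benzene ring fused to a six-membered lactam, whose nitrogen holds an isopropyl group. Around C12-C10 of case B, C14 bears a hydrogen, C9 bears a methoxy group, C15 bears a hydrogen and C13 bears a methyl group. At the saddle point C9 of case B faces C15 and C14 faces C13.

Last we draw `C(Oc1[n:21](C)[c:24](-[c:17]2[c:19]([O:18]C)ccc(C)[cH:22]2)[cH:20]n1)CCCc1ccccc1`, case C, a benzene ring with a methyl group on its far side. The bond C17-C24 joins it to a five-membered imidazole ring, and a phenylbutoxy chain hangs from the carbon between the ring nitrogens. Around C17-C24 of case C, C22 bears a hydrogen, C19 bears a methoxy group, C20 bears a hydrogen and N21 bears a methyl group. In the flat form of case C C19 lines up with C20, and C22 with N21.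

How do the barriers rank, and which drawing carries the highest one?

We follow the angle about each axis through the turn, then the tightest contact on the edge that holds the methoxy group. At the transition state the twist of one ring against the other of case A comes to 8°; it is about 75° before the turn and about 75° after the turn. On the edge where C4 of case A faces C2, the closest contact at the saddle point is O7···H3 at 2.27 Å. The angle between the two ring planes of case B moves from about 60° through 1° at the saddle to about 70°. At the saddle point, where C9 of case B meets C15, O16···H15 is down to 1.89 Å. The twist of one ring against the other of case C is about 45° before the turn, 0° at the saddle point and about 45° after the turn. On the edge where C19 of case C faces C20, the closest contact at the transition state is O18···H20 at 2.17 Å.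

The potential stands in for ωB97M-V/def2-TZVPD. With the geometry on the board, we turn to the energies. Barriers count from the starting minimum, as gas-phase electronic energy. We begin by writing down a saddle point 3.8 kcal/mol above the start for case C. A single starting conformer stands behind each barrier. Beside it we write a saddle point 12.6 kcal/mol above the start for case B, and then we add a 34.1 kcal/mol barrier for case A. The end minus the start of case A comes to 0.0 kcal/mol, and the two count as level. A single saddle point was computed per molecule, and more may exist. The end of case B lies at 0.8 kcal/mol against the start, which counts as level, and end minus start of case C comes to 0.2 kcal/mol, and the two count as level. Ranked by rising barrier: case C, case B, case A. A methoxy group sits beside every axis on our board, while the other neighbours and the rings around them change from drawing to drawing. These are different molecules, so a gap in barrier need not come from the axis alone.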